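`C[C:1](C)(C)[O:5][CH2:2][NH:4]N`

The bonds of this step change inside a ring of four atoms at the saddle point, C1, O5, C2 and N4, and the drawing to read is `C[C:1](C)(C)[O:5][CH2:2][NH:4]N>>C[C:1](C)(C)[NH:4]N.[O:5]=[CH2:2]`. On the left, C1 carries three methyl groups and is bonded to O5. O5 is bonded to the methylene carbon C2, and C2 to N4, which carries one hydrogen and a further nitrogen. On the right of the arrow, C1 is bonded to N4, and C2 and O5 stand apart as formaldehyde. As a chemist at the drawing board I count the changes: C1-N4 forms, C1-O5 breaks, C2-N4 breaks, and C2-O5 rises to a double bond. So the carbon with the three methyl groups passes from oxygen to nitrogen, and the methylene carbon leaves with the oxygen.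

The saddle point and the minima on both sides were optimised at B3LYP-D3(BJ)/def2-SVP, in the gas phase. Every other level here is a single point on those geometries. How high is the pass? What figure does each other level put on it? And where does the far end of the path lie at each of them?

All energies here keep to one convention: barriers are counted from the minimum at the reactant end of the path; unless something else is named they are given in electronic energy, in the gas phase, at B3LYP-D3(BJ)/def2-SVP. Getting from the reactant to the saddle point costs a barrier of 64.2 kcal/mol in electronic energy above the minimum at the reactant end of the path at B3LYP-D3(BJ)/def2-SVP in the gas phase. What is left with the dispersion term taken away, at B3LYP/def2-SVP? The same saddle point stands at a barrier of 66.3 kcal/mol in electronic energy above the minimum at the reactant end of the path at B3LYP/def2-SVP//B3LYP-D3(BJ)/def2-SVP in the gas phase. Now a change of name and of basis set: what does M06-2X/def2-TZVP make of these structures? The calculation places the pass at a barrier of 74.1 kcal/mol in electronic energy above the minimum at the reactant end of the path at M06-2X/def2-TZVP//B3LYP-D3(BJ)/def2-SVP in the gas phase. And ωB97M-V/def2-TZVP? For this step, the calculation arrives at a barrier of 71.0 kcal/mol in electronic energy above the minimum at the reactant end of the path at ωB97M-V/def2-TZVP//B3LYP-D3(BJ)/def2-SVP in the gas phase.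

Now the far end of the path, where the two products lie. The optimised structures carry a reaction energy of 7.9 kcal/mol in electronic energy between the minima at the two ends of the path at B3LYP-D3(BJ)/def2-SVP in the gas phase. Next comes a reaction energy of 9.3 kcal/mol in electronic energy between the minima at the two ends of the path at B3LYP/def2-SVP//B3LYP-D3(BJ)/def2-SVP in the gas phase. The third entry is a reaction energy of 11.4 kcal/mol in electronic energy between the minima at the two ends of the path at M06-2X/def2-TZVP//B3LYP-D3(BJ)/def2-SVP in the gas phase. The step closes with a reaction energy of 9.8 kcal/mol in electronic energy between the minima at the two ends of the path at ωB97M-V/def2-TZVP//B3LYP-D3(BJ)/def2-SVP in the gas phase.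

Anyone quoting this barrier from a paper needs the gaps between these levels as well, so here they are, in the same order. The dispersion term comes up for the opening comparison. At B3LYP-D3(BJ)/def2-SVP, in electronic energy, the D3(BJ) dispersion term lowers the barrier, counted from the minimum at the reactant end of the path, by 2.0 kcal/mol. Then come the two levels with the other basis set. Set against B3LYP-D3(BJ)/def2-SVP, M06-2X/def2-TZVP//B3LYP-D3(BJ)/def2-SVP raises the barrier, counted from the minimum at the reactant end of the path, by 9.9 kcal/mol, both in electronic energy in the gas phase. For the remaining level, set against B3LYP-D3(BJ)/def2-SVP, ωB97M-V/def2-TZVP//B3LYP-D3(BJ)/def2-SVP raises the barrier, counted from the minimum at the reactant end of the path, by 6.8 kcal/mol, both in electronic energy in the gas phase.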